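`[CH2:3]=[N+:6]=[N-:7].N#Cc1cccc([C:1]#[CH:8])c1`

Five atoms, C3, N6 and N7 of one molecule and C1 and C8 of the other, make up the ring in which the bonds change in `[CH2:3]=[N+:6]=[N-:7].N#Cc1cccc([C:1]#[CH:8])c1>>N#Cc1cccc([C:1]2=[CH:8][CH2:3][N:6]=[N:7]2)c1`. One reactant is diazomethane: C3 carries two hydrogens and is double-bonded to N6, the central nitrogen, which has a formal positive charge, and N6 is double-bonded to N7, the terminal nitrogen, which has a formal negative charge. The other reactant is a terminal alkyne: C8 carries one hydrogen and is triple-bonded to C1, and C1 is attached to a benzene ring. That ring carries a cyano group meta to the alkyne. In this step, C3-C8 forms and N7-C1 forms, C3-N6 drops to a single bond, and C8-C1 goes from a triple to a double bond. The product contains a new five-membered ring and has no formal charges. In it, C3 is a methylene carbon bonded to C8 and N6, C8 bears one hydrogen, and C1 bears the benzene ring and N7. This reaction's class has a card (a summary in numbers, counted over reactions of one class), which rests on 48 reactions of our own computing; each is, as drawn, a 1,3-dipolar cycloaddition of a diazo compound to an alkyne; they all pair a diazo compound with a terminal alkyne; where a reaction has more than one path, the card counts the one that bonds the substituted carbon of the alkyne to the nitrogen end of the dipole. The card's reactions differ from one another in the group on the diazo carbon and the group on the triple bond; in all else that is drawn they are alike. Measured from the separated molecules, every barrier here is an electronic energy at ωB97M-V/def2-TZVP//B3LYP-D3(BJ)/def2-SVP in the gas phase. Half of the card's barriers lie under 15.1 kcal/mol, half over it; the middle eight tenths reach from 11.1 kcal/mol to 18.4 kcal/mol. On its own members, one left out at a time, the card's estimate errs by 2.2 kcal/mol on the mean and stays within two kcal/mol for 44% of them. This reaction's own estimate, made without it, is 15.1 kcal/mol. 15.5 kcal/mol is the barrier from this reaction's own calculation. This barrier lies inside the span in which eight of ten of the card's barriers lie. By 0.4 kcal/mol the estimate is too low: a miss smaller than the card's mean error, 2.2 kcal/mol. At the saddle point, the card has C3-C8 between 2.15 Å and 2.25 Å in eight of ten reactions and estimates 2.21 Å; calculated: 2.16 Å; the card has N7-C1 between 2.30 Å and 2.54 Å in eight of ten reactions and estimates 2.38 Å; calculated: 2.54 Å.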